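Let us put the whole step on the board first: `C[Si](C)(C)C[C:1]1=[CH:4][C@H:11]2[N:10]=[N:5][C@:9]1(C)[N:8]=[N:2]2>>C[Si](C)(C)C[c:1]1[c:9](C)[n:5][n:10][cH:11][cH:4]1.[N:2]#[N:8]`.

Start with the two bridgeheads. C9 carries a methyl group, and its neighbour C1 carries the trimethylsilylmethyl group. C11 carries a hydrogen, and its neighbour C4 carries a hydrogen too. Three bridges join C9 and C11: N5 with N10, N8 with N2, and C1 with C4. Two bonds must break, C9-N8 and N2-C11. We see N8 and N2 leave as `N#N`, and the six atoms C1, C4, C11, N10, N5 and C9 stay as the ring of `Cc1nnccc1C[Si](C)(C)C`.

As drawn, from left to right, this step is a retro-Diels-Alder loss of dinitrogen from the bicyclic adduct of an azine and an alkyne.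

We have the saddle point and the minima on both sides optimised at B3LYP-D3(BJ)/def2-SVP in gas phase, and each other level we write down is a single point on those geometries. How high does the saddle point stand above the reactant? How far does that barrier differ from level to level? And what energy separates the bicyclic reactant on the left from the separate molecules on the right?

We need one convention on the board before any energy: what follows is electronic energy at B3LYP-D3(BJ)/def2-SVP in the gas phase wherever nothing else is named, with each barrier counted from the reactant at its lowest located minimum.

We begin with the basis sets, and going from B3LYP-D3(BJ)/def2-SVP to B3LYP-D3(BJ)/6-31G(d)//B3LYP-D3(BJ)/def2-SVP, in electronic energy in the gas phase, moves the barrier, counted from the reactant at its lowest located minimum, by 0.2 kcal/mol, which counts as about the same. Then, going from B3LYP-D3(BJ)/def2-SVP to B3LYP-D3(BJ)/def2-TZVP//B3LYP-D3(BJ)/def2-SVP, in electronic energy in the gas phase, moves the barrier, counted from the reactant at its lowest located minimum, by 0.6 kcal/mol, which counts as about the same.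

Now we turn to the levels built on other functionals, and going from B3LYP-D3(BJ)/def2-SVP to M06-2X/6-31G(d)//B3LYP-D3(BJ)/def2-SVP, in electronic energy in the gas phase, moves the barrier, counted from the reactant at its lowest located minimum, by 0.5 kcal/mol, which counts as about the same. On the next line of the board, going from B3LYP-D3(BJ)/def2-SVP to PBE0-D3(BJ)/def2-SVP//B3LYP-D3(BJ)/def2-SVP, in electronic energy in the gas phase, raises the barrier, counted from the reactant at its lowest located minimum, by 1.2 kcal/mol. And on the last line, going from B3LYP-D3(BJ)/def2-SVP to ωB97X-D/def2-SVP//B3LYP-D3(BJ)/def2-SVP, in electronic energy in the gas phase, raises the barrier, counted from the reactant at its lowest located minimum, by 1.4 kcal/mol.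

We now write the barriers themselves beside those shifts, line by line, and the barrier in electronic energy above the reactant at its lowest located minimum in the gas phase, always with the saddle point and the minima on both sides as optimised at B3LYP-D3(BJ)/def2-SVP, comes to 2.7 kcal/mol at B3LYP-D3(BJ)/def2-SVP, 2.5 kcal/mol at B3LYP-D3(BJ)/6-31G(d), 2.1 kcal/mol at B3LYP-D3(BJ)/def2-TZVP, 3.2 kcal/mol at M06-2X/6-31G(d), 3.9 kcal/mol at PBE0-D3(BJ)/def2-SVP and 4.1 kcal/mol at ωB97X-D/def2-SVP.

Now the other end of the path, with the two separate product molecules set against the reactant. We start this row with a reaction energy in electronic energy between the separate, relaxed molecules of the two sides at B3LYP-D3(BJ)/def2-SVP in the gas phase that comes to -59.5 kcal/mol. For the two other basis sets we write a reaction energy in electronic energy between the separate, relaxed molecules of the two sides at B3LYP-D3(BJ)/6-31G(d)//B3LYP-D3(BJ)/def2-SVP in the gas phase that comes to -57.8 kcal/mol and a reaction energy in electronic energy between the separate, relaxed molecules of the two sides at B3LYP-D3(BJ)/def2-TZVP//B3LYP-D3(BJ)/def2-SVP in the gas phase that comes to -64.2 kcal/mol. The remaining three entries on the board are a reaction energy in electronic energy between the separate, relaxed molecules of the two sides at M06-2X/6-31G(d)//B3LYP-D3(BJ)/def2-SVP in the gas phase that comes to -58.8 kcal/mol, a reaction energy in electronic energy between the separate, relaxed molecules of the two sides at PBE0-D3(BJ)/def2-SVP//B3LYP-D3(BJ)/def2-SVP in the gas phase that comes to -52.1 kcal/mol and a reaction energy in electronic energy between the separate, relaxed molecules of the two sides at ωB97X-D/def2-SVP//B3LYP-D3(BJ)/def2-SVP in the gas phase that comes to -59.3 kcal/mol.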